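Look with me at the groups on this ring: `C[C:9]1=[C:2](c2cccc([N+](=O)[O-])c2)[CH2:5][O:8][S@:7](=O)[CH2:3]1`. Six atoms make up the ring, namely C9, C2, C5, O8, S7 and C3. C3 is a methylene bonded to S7, and C5 is a methylene bonded to O8. Between those two carbons stand C2 and C9, joined by the ring double bond. C9 carries a methyl group and C2 carries a 3-nitrophenyl group. Now put an ester group on C2 in place of the aryl group, and you have the methoxycarbonyl member: `COC(=O)C1=C(C)C[S@@](=O)OC1`.

What happens to such a ring? Here is the step as drawn for the 3-nitrophenyl member: `C[C:9]1=[C:2](c2cccc([N+](=O)[O-])c2)[CH2:5][O:8][S@:7](=O)[CH2:3]1>>C[C:9]([C:2](c1cccc([N+](=O)[O-])c1)=[CH2:5])=[CH2:3].O=[S:7]=[O:8]`. C3-S7 and C5-O8 break, and sulfur dioxide leaves. C2-C5 rises to a double bond, C3-C9 rises to a double bond, S7-O8 rises to a double bond, and C2-C9 drops to a single bond. Where does the changed group sit, then? On C2, bonded to C5, one of the two carbons whose bonds break.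

What might that group do to the barrier? The forecaster reasoned that electron density would build up on C3 as C3-S7 stretched and would spread onto C2. It argued that a group on C2 able to accept this density should stabilize the transition state. It judged the ester a strong acceptor that would stay in plane with the forming diene. The forecaster expected the 3-nitrophenyl group to be a weaker acceptor, with its nitro group meta and its ring twisted by the methyl on C9. The forecaster concluded that the methoxycarbonyl member should have the lower barrier, and it guessed the size of the gap as well.

Energies are given in electronic energy at ωB97M-V/def2-TZVP//B3LYP-D3(BJ)/def2-SVP in the gas phase and a barrier is counted from the reactant at its lowest located minimum, unless something else is named. The blind forecast that the methoxycarbonyl member would have the lower barrier holds: the barrier in electronic energy above the reactant at its lowest located minimum at ωB97M-V/def2-TZVP//B3LYP-D3(BJ)/def2-SVP in the gas phase for the methoxycarbonyl member, 20.9 kcal/mol, is lower than that for the 3-nitrophenyl member, 22.7 kcal/mol. On the size of the gap, the blind forecast of 2.0 kcal/mol for the gap by which the methoxycarbonyl member would lie below the other, both barriers taken in electronic energy above the reactant at its lowest located minimum at ωB97M-V/def2-TZVP//B3LYP-D3(BJ)/def2-SVP in the gas phase, came out 0.2 kcal/mol too large, which counts as a hit. In the calculation, the barrier in electronic energy above the reactant at its lowest located minimum at ωB97M-V/def2-TZVP//B3LYP-D3(BJ)/def2-SVP in the gas phase of the 3-nitrophenyl member lies 1.8 kcal/mol above that of the methoxycarbonyl member.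

Now to the transition states. C5 is bonded to C2, the atom that carries the changed group. Start with C5-O8: C5-O8 at the transition state of the methoxycarbonyl member, 1.96 Å, is shorter than that bond at the transition state of the 3-nitrophenyl member, 2.00 Å. Then comes the other breaking bond: C3-S7 at the transition state of the 3-nitrophenyl member, 2.22 Å, is shorter than that bond at the transition state of the methoxycarbonyl member, 2.33 Å.

How far have these bonds come? The bond orders are of Wiberg's kind, in the IAO basis, at B3LYP-D3(BJ)/def2-SVP. The mean share of their change in bond order that the two breaking bonds have made at the transition state of the methoxycarbonyl member, 57%, and that at the transition state of the 3-nitrophenyl member, 53%, are about the same. Look inside the ester member for a moment: at the transition state of the methoxycarbonyl member, C3-S7 and C5-O8 are about equally far along. And how evenly do the bonds change in the two members? The synchronicity at the transition state of the methoxycarbonyl member, 0.99, is larger than that at the transition state of the 3-nitrophenyl member, 0.90. Where on the path do these saddle points stand? The transition state is central in both members.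

Where does the step end? The reaction energy in electronic energy between the separate, relaxed molecules of the two sides at ωB97M-V/def2-TZVP//B3LYP-D3(BJ)/def2-SVP in the gas phase for the methoxycarbonyl member, 9.9 kcal/mol, and that for the 3-nitrophenyl member, 10.0 kcal/mol, are about the same. A second pair of barriers is worth your eye: the barrier in electronic energy above the reactant at its lowest located minimum at B3LYP-D3(BJ)/def2-SVP in the gas phase for the methoxycarbonyl member, 17.4 kcal/mol, and that for the 3-nitrophenyl member, 17.6 kcal/mol, are about the same.

Does the C3-S7 distance go along with the barrier in this pair? In this pair the lower barrier in electronic energy above the reactant at its lowest located minimum at ωB97M-V/def2-TZVP//B3LYP-D3(BJ)/def2-SVP in the gas phase goes with the longer C3-S7 distance at the transition state.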